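How far along its path does the saddle point of this step lie, and where does that place it among the steps of its class?

Let us begin with the groups on and next to the reacting atoms, read straight from the drawn reaction, `CC1(C)[C@@H](Cl)[C@H:8]2[CH:6]=[CH:9][C@@H:5]1[C:4](=O)[O:3]2>>O=[C:4]=[O:3].CC1(C)[C@@H](Cl)[CH:8]=[CH:6][CH:9]=[CH:5]1`. C8 carries one hydrogen and is bonded to O3, to the alkene carbon C6 and to a ring carbon that bears a chlorine and a hydrogen. C5 carries one hydrogen and is bonded to the carbonyl carbon C4, to the alkene carbon C9 and to a ring carbon that bears two methyl groups. The chlorine therefore stands next to C8 and the pair of methyl groups next to C5, and neither stands on a reacting atom itself. The two ring carbons that bear them are bonded to each other. C6 and C9 each carry one hydrogen beyond their ring bonds. C4 carries its carbonyl oxygen and is bonded to O3, and these two atoms hold no other group.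

The step drawn here, read from left to right, is a retro-Diels-Alder loss of carbon dioxide from the bicyclic adduct of a 2-pyrone and an alkene.

The reactant, `CC1(C)[C@@H:5]2[CH:9]=[CH:6][C@@H:8]([O:3][C:4]2=O)[C@@H]1Cl`, has three bridges between the bridgehead carbons C5 and C8: the alkene bridge of C6 and C9, the ester bridge of C4 and O3, and the two-carbon bridge with the chlorine and the methyl groups. Any two of these bridges, with the two bridgehead carbons, make a six-membered ring.

Reading from left to right, two bonds break: C5-C4 and C8-O3. The ester bridge leaves whole as carbon dioxide, `O=[C:4]=[O:3]`, and in that molecule O3-C4 rises to a double bond beside the carbonyl oxygen that C4 already carried. What stays behind is the ring `CC1(C)[CH:5]=[CH:9][CH:6]=[CH:8][C@@H]1Cl`, with six ring atoms and two carbon-carbon double bonds. In this diene C5-C9 rises to a double bond, C6-C8 rises to a double bond, and C9-C6 drops to a single bond. C5 and C8 start as saturated carbons and end as alkene carbons, each still with its one hydrogen. The carbon with the chlorine and the carbon with the two methyl groups stay in the ring and keep their groups. Of the two bonds that break, C5-C4 joins carbon to carbon and C8-O3 joins carbon to oxygen.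

Energies are electronic, at B3LYP-D3(BJ)/def2-SVP in the gas phase, counted from the minimum at the reactant end of the path; how far a bond has come means the share made of its change in Wiberg bond order between the path's two ends. 32.0 kcal/mol up to the saddle point, -9.1 kcal/mol from end to end of the path. The saddle point has C5-C4 at 1.75 Å (bond order 0.63) and C8-O3 at 2.22 Å (bond order 0.25). At the saddle point the two breaking bonds have come 53% of their way on the mean; its class, 246 steps computed alike, has a median of 54%, with eight of ten from 53% to 55%: this step lies at the lower edge of that span, within a point of its end. Halved at the median of their reaction energies, -9.5 kcal/mol, these steps show a median of 54% at the saddle points of the more downhill half and of 54% in the other half: within a point of each other: in this class the two halves do not part; this step is of the less downhill half. Three classes, computed alike and ordered by their median reaction energies, each with that median and, behind it, the median of how far the bonds have come at its saddle points: 789 steps of the kind a 1,3-dipolar cycloaddition of a nitrile sulfide to an alkene: -35.1 kcal/mol, 27%; this step's own class, 246 steps: -9.5 kcal/mol, 54%; 59 steps of the kind a loss of dinitrogen from a diazirine to a carbene: +3.0 kcal/mol, 39%. Of every 100 steps of this step's class 0 have the bond in C5-C4's place further along at the saddle point, 100 the one in C8-O3's place, and in 0 the two are level or no call can be made; in this step C8-O3 is the further along. Within one point of the median of this step's class: there lie eight of ten or more of its steps, and so much a next step of the class has to allow for. B3LYP-D3(BJ)/def2-SVP puts this step's barrier too low: on the same geometries ωB97M-V/def2-TZVP gives 39.3 kcal/mol. At ωB97M-V/def2-TZVP the median reaction energy for the 1,3-dipolar cycloaddition of a nitrile sulfide to an alkene would be about -45 kcal/mol in place of -35.1 kcal/mol. At ωB97M-V/def2-TZVP the median reaction energy for the loss of dinitrogen from a diazirine to a carbene would be about -2 kcal/mol in place of +3.0 kcal/mol, so over half of the steps counted for it are downhill, not uphill.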